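The forecaster had before it only the two drawn structures, the list of bonds that change, and the level and medium of the calculation to come; no length, no bond order and no energy was in view. The reactant is `N/[CH:5]=[CH:4]/[C:7](=[O:6])[OH:1]` and the product is `N[C@H:5]([OH:1])[CH:4]=[C:7]=[O:6]`. Read off these drawings, the hydroxyl oxygen O1 leaves the acid carbon C7 and ends on C5, the carbon that bears the amino group. C7-O1 breaks and C5-O1 forms. C4-C5 drops to a single bond, and C7-C4 rises to a double bond. The reacting atoms O1, C7, C4 and C5 close a ring of four atoms at the transition state.

The forecaster reasoned that a shift of oxygen across a three-carbon unit would be geometrically awkward. It reasoned that the oxygen would have to bridge the carbon frame in a ring of four, and that the electron count would be the unfavourable one for such a shift. On the other side, the forecaster thought that the amino group on C5 could ease the passage. It pictured a saddle point resembling a pair of ions, which it expected to be easier to reach than a purely covalent bridge. The forecaster mistakenly judged that the neighbouring carbonyl group would stabilise the departing oxygen, which in fact breaks away from the carbonyl carbon itself and loses its conjugation with that group. For the position of the saddle point, the forecaster argued that the product should lie above the reactant in energy, so that the transition state should sit toward the product side. For the geometry, the forecaster expected the new bond to C5 to be advanced and the old bond to C7 to be clearly stretched, with the forming distance expected to be the longer of the two.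

The geometry of the saddle point comes before the energies. The calculation gives lengths of 1.88 Å for C5-O1 and 1.71 Å for C7-O1 at the transition state. For reference, the old bond starts from C7-O1 at 1.37 Å at the reactant end of the path, and the new bond ends as C5-O1 at 1.42 Å at the product end of the path. How far each bond has gone calls for a convention: bond orders are Wiberg bond orders in the IAO basis and charges are IAO charges, at B3LYP-D3(BJ)/def2-SVP. On that footing the calculation gives C5-O1 with a bond order of 0.44 at the transition state and C7-O1 with a bond order of 0.54. Expressed as progress, C5-O1 stands at 47% of its change in bond order, and C7-O1 stands at 49% of its change in bond order. The carbon frame of the ring appears as C4-C5 with a bond order of 1.08 and C7-C4 with a bond order of 1.46. The charges speak to the pictured pair of ions. On the migrating oxygen the calculation gives a charge of -0.50 e on O1 at the reactant end of the path and a charge of -0.53 e on O1 at the transition state. On the receiving carbon it gives a charge of 0.03 e on C5 at the reactant end of the path and a charge of 0.18 e on C5 at the transition state. As to the course of the path, the path has a single stage.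

The energies need their own convention: barriers are counted from the minimum at the reactant end of the path; unless something else is named they are given in electronic energy, in the gas phase, at ωB97M-V/def2-TZVP//B3LYP-D3(BJ)/def2-SVP. The calculation gives a barrier of 54.6 kcal/mol in electronic energy above the minimum at the reactant end of the path at ωB97M-V/def2-TZVP//B3LYP-D3(BJ)/def2-SVP in the gas phase. Across the whole step it gives a reaction energy of 28.9 kcal/mol in electronic energy between the minima at the two ends of the path at ωB97M-V/def2-TZVP//B3LYP-D3(BJ)/def2-SVP in the gas phase.

The verdicts can now be taken item by item. On the forming bond, the blind forecast of 1.95 Å for C5-O1 at the transition state came out 0.07 Å too long, which counts as a hit. On the breaking bond, the forecast of 1.85 Å for C7-O1 came out 0.14 Å too long, which counts as a hit. On the place of the saddle point along the path, the blind forecast that the transition state would be late does not hold: the saddle point is central. On the height of the climb, the blind forecast of 52.0 kcal/mol for the barrier in electronic energy above the minimum at the reactant end of the path at ωB97M-V/def2-TZVP//B3LYP-D3(BJ)/def2-SVP in the gas phase came out 2.6 kcal/mol too low.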